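Which bonds have to be made and broken in `COc1ccc(/[N:2]=[C:9](\C)[N-:6][N+:4]#[C:5]C)cc1>>COc1ccc(-[n:2]2[c:5](C)[n:4][n:6][c:9]2C)cc1`? One bond forms, C5-N2. It joins C5, the carbon that carries a methyl group and stands triply bonded to N4, to N2, the nitrogen that carries the methoxyphenyl group. No bond is drawn as breaking.

What else must change in the drawing for that new bond to appear? C9-N2 drops to a single bond, and N6-C9 gains double-bond character. C5-N4, drawn triple on the left, ends up as a bond of the ring. The formal charges on N4 and N6 are gone on the right, where the molecule is drawn neutral. The product carries a five-membered ring, and the aryl group stands on one of its nitrogens, between the two carbons that bear methyl groups.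

As drawn, from left to right, this step is a ring closure of an N-imidoyl nitrile imine to a 4H-1,2,4-triazole.

How high is the saddle point on the way from the chain to that ring? What follows is electronic energy at ωB97M-V/def2-TZVP on geometries from B3LYP-D3(BJ)/def2-SVP in the gas phase wherever nothing else is named, with each barrier counted from the minimum at the reactant end of the path. The calculation assigns the step a barrier in electronic energy above the minimum at the reactant end of the path at ωB97M-V/def2-TZVP//B3LYP-D3(BJ)/def2-SVP in the gas phase that comes to 3.8 kcal/mol.

Does one figure describe this saddle point, or does it depend on the level applied to the same structures? Here are the five levels side by side: the barrier in electronic energy above the minimum at the reactant end of the path in the gas phase, always with the saddle point and the minima on both sides as optimised at B3LYP-D3(BJ)/def2-SVP, comes to 4.9 kcal/mol at B3LYP-D3(BJ)/def2-SVP, 4.6 kcal/mol at B3LYP-D3(BJ)/def2-TZVP, 6.0 kcal/mol at M06-2X/def2-TZVP, 4.3 kcal/mol at ωB97X-D/6-311+G(d,p) and 3.8 kcal/mol at ωB97M-V/def2-TZVP.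

How does each of the other levels stand against the one that supplied the geometries? Begin with the pair that share a functional: set against B3LYP-D3(BJ)/def2-SVP, B3LYP-D3(BJ)/def2-TZVP//B3LYP-D3(BJ)/def2-SVP moves the barrier, counted from the minimum at the reactant end of the path, by 0.2 kcal/mol, which counts as about the same, both in electronic energy in the gas phase. Next comes the second functional in the row: set against B3LYP-D3(BJ)/def2-SVP, M06-2X/def2-TZVP//B3LYP-D3(BJ)/def2-SVP raises the barrier, counted from the minimum at the reactant end of the path, by 1.1 kcal/mol, both in electronic energy in the gas phase. Finally, with a different functional and a different basis set, set against B3LYP-D3(BJ)/def2-SVP, ωB97X-D/6-311+G(d,p)//B3LYP-D3(BJ)/def2-SVP moves the barrier, counted from the minimum at the reactant end of the path, by 0.5 kcal/mol, which counts as about the same, both in electronic energy in the gas phase.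

Where does the step lead? The path ends at the triazole `COc1ccc(-n2c(C)nnc2C)cc1`. The geometry's own level finds a reaction energy in electronic energy between the minima at the two ends of the path at B3LYP-D3(BJ)/def2-SVP in the gas phase that comes to -53.6 kcal/mol. The step has a reaction energy in electronic energy between the minima at the two ends of the path at ωB97M-V/def2-TZVP//B3LYP-D3(BJ)/def2-SVP in the gas phase that comes to -61.0 kcal/mol.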